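Let me set out what the forecaster could see. It had the drawn structures, the list of bonds that change, the level and the medium. It had no number from the calculation. I start from the same place.

The reactant is `C[N:3]1[C:4](=O)[C@H:2](C)[C@H:7]1C`. I read a ring of four atoms: N3, C4, C2 and C7. C4 carries the oxygen. N3, C2 and C7 each carry a methyl group. The products are `C/[N:3]=[CH:7]\C` and `C[CH:2]=[C:4]=O`. I check the bonds one by one. C7-C2 breaks. N3-C4 breaks. C2-C4 rises to a double bond. C7-N3 rises to a double bond. The ring falls into two fragments in this one step.

Now the forecast. The forecaster reasoned that a fully even four-centre fragmentation would be forbidden by orbital symmetry. It expected an uneven saddle point, with the carbon-carbon bond stretched further than the acyl bond to nitrogen. The forecaster thought the nitrogen lone pair would keep the acyl bond strong until the end of the climb, so that this bond should stay the shorter of the two. It pictured negative charge gathering on the side of C2, C4 and oxygen, and it pictured positive charge on the side of N3 and C7. The methyl groups were expected to support both.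

On the energy, the forecaster argued that the small ring should ease the fragmentation. It also argued that giving up the amide stabilisation and making a ketene should keep the cost up. The forecaster judged the step to be energy-consuming, and it inferred that the saddle point would lie toward the products. That is the whole of the forecast. I commit to it and move on.

Geometry comes next. I want a starting point for the carbon-carbon bond of the ring. The optimised ring has C7-C2 measuring 1.56 Å at the reactant end of the path. At the top of the path I find C7-C2 measuring 2.55 Å at the transition state. The forecast of 2.20 Å for C7-C2 was 0.35 Å too short.

Now the acyl bond to nitrogen. It starts with N3-C4 measuring 1.37 Å at the reactant end of the path. The saddle point shows N3-C4 measuring 1.58 Å at the transition state. On this second distance, the forecast of 1.85 Å for N3-C4 was 0.27 Å too long.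

Lengths are one way to look. Bond orders are another. A word on definitions: the bond orders are of Wiberg's kind, in the IAO basis and the charges are IAO charges, at B3LYP-D3(BJ)/def2-SVP. How far has each breaking bond come? C7-C2 has made 71% of its change in bond order at the transition state. N3-C4 has made 39% of its change in bond order. I also note the two bonds that gain order: the computed structure has C2-C4 with a bond order of 1.32 and C7-N3 with a bond order of 1.26. For the pair of breaking bonds, the two breaking bonds have made 55% of their change in bond order on average. As to where the saddle point lies on the path, the blind forecast that the transition state would be late does not hold: the transition state is central.

I check the character of the stationary point. It has a single imaginary frequency of 386i cm-1. Regarding the course of the path, the path runs in one stage.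

Only the height is left. The convention has to be fixed before any energy: barriers are counted from the minimum at the reactant end of the path; unless something else is named they are given in electronic energy, in the gas phase, at M06-2X/def2-TZVP//B3LYP-D3(BJ)/def2-SVP. What does the fragmentation cost overall? Between the end points the calculation finds a reaction energy of 38.1 kcal/mol in electronic energy between the minima at the two ends of the path at M06-2X/def2-TZVP//B3LYP-D3(BJ)/def2-SVP in the gas phase. The climb to the saddle point comes out as a barrier of 70.3 kcal/mol in electronic energy above the minimum at the reactant end of the path at M06-2X/def2-TZVP//B3LYP-D3(BJ)/def2-SVP in the gas phase. The blind forecast of 47.0 kcal/mol for the barrier in electronic energy above the minimum at the reactant end of the path at M06-2X/def2-TZVP//B3LYP-D3(BJ)/def2-SVP in the gas phase was 23.3 kcal/mol too low.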